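Let us begin with what is on the board. On the left we have `CC[C:6]#[N+:8][O-:5]`: C6 carries an ethyl group and is bonded to N8, and N8 carries O5, with a positive formal charge on N8 and a negative one on O5. Beside it stands `CC/[CH:3]=[CH:4]/C`: C3 carries an ethyl group, C4 carries a methyl group, and the two are joined by a double bond. The whole step as drawn is `CC[C:6]#[N+:8][O-:5].CC/[CH:3]=[CH:4]/C>>CC[C:6]1=[N:8][O:5][C@H:4](C)[C@H:3]1CC`.

As drawn, from left to right, this step is a 1,3-dipolar cycloaddition of a nitrile oxide to an alkene.

Reading across the arrow, we see that C6-C3 is a new bond and O5-C4 is a new bond. C3-C4 drops to a single bond, and C6-N8 is drawn triple on the left and double on the right. The product carries a five-membered ring made of C3, C4, O5, N8 and C6.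

What could we say from the drawings alone? The forecaster reasoned that the alkyl groups make the alkene somewhat more electron-rich. It thought this would help only slightly. The forecaster judged the alkene to be unactivated and internal. The barrier should then sit a little above that of a terminal alkene. For the far end of the path, the forecaster argued that two pi bonds become two sigma bonds. It reasoned that the dipole gives up its high-energy character and gains a stable carbon-nitrogen double bond. The step should therefore be strongly exothermic.

Now we need numbers, and we fix our terms. The setting, unless another is named: electronic energy, ωB97M-V/def2-TZVP//B3LYP-D3(BJ)/def2-SVP, the gas phase, with a barrier measured from the separated molecules. On those terms the calculation finds a barrier of 14.5 kcal/mol above the separated molecules, in electronic energy at ωB97M-V/def2-TZVP//B3LYP-D3(BJ)/def2-SVP in the gas phase. The blind forecast of 16.0 kcal/mol for the barrier in electronic energy above the separated molecules at ωB97M-V/def2-TZVP//B3LYP-D3(BJ)/def2-SVP in the gas phase proved 1.5 kcal/mol too high, which counts as a hit.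

Next we ask where the count starts. The two partners can also rest together in a complex at the reactant end of the path, and from that minimum we get a barrier of 19.2 kcal/mol above the complex of the two partners, in electronic energy at ωB97M-V/def2-TZVP//B3LYP-D3(BJ)/def2-SVP in the gas phase.

We can also ask how far apart the two zeros lie. Counted from the complex of the two partners the barrier in electronic energy at B3LYP-D3(BJ)/def2-SVP in the gas phase is 6.2 kcal/mol higher than counted from the separated molecules. Keep basis-set superposition in mind: with a double-zeta basis, partners that sit close use each other's basis functions, so the complex and the saddle point both come out a few kcal/mol too low relative to the separated molecules.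

Now we keep the structures as they are and change only the method. One set of structures, the saddle point and the minima on both sides as optimised at B3LYP-D3(BJ)/def2-SVP, gives a barrier in electronic energy above the separated molecules in the gas phase of 10.0 kcal/mol at B3LYP-D3(BJ)/def2-SVP, 12.7 kcal/mol at B3LYP-D3(BJ)/def2-TZVP, 12.6 kcal/mol at PBE0-D3(BJ)/def2-TZVP, 16.4 kcal/mol at ωB97X-D/def2-TZVP and 14.5 kcal/mol at ωB97M-V/def2-TZVP.

Let us take the shifts in turn. With B3LYP-D3(BJ)/def2-SVP as the reference, B3LYP-D3(BJ)/def2-TZVP//B3LYP-D3(BJ)/def2-SVP gives a barrier, counted from the separated molecules, that is 2.7 kcal/mol higher, in electronic energy in the gas phase. Next to that, with B3LYP-D3(BJ)/def2-SVP as the reference, PBE0-D3(BJ)/def2-TZVP//B3LYP-D3(BJ)/def2-SVP gives a barrier, counted from the separated molecules, that is 2.6 kcal/mol higher, in electronic energy in the gas phase. The third on our list is this: with B3LYP-D3(BJ)/def2-SVP as the reference, ωB97X-D/def2-TZVP//B3LYP-D3(BJ)/def2-SVP gives a barrier, counted from the separated molecules, that is 6.4 kcal/mol higher, in electronic energy in the gas phase.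

That leaves the question of where the step leads. The path ends with a reaction energy of -45.3 kcal/mol between the minima at the two ends of the path, in electronic energy at ωB97M-V/def2-TZVP//B3LYP-D3(BJ)/def2-SVP in the gas phase. We also have a reaction energy of -37.2 kcal/mol between the minima at the two ends of the path, in electronic energy at B3LYP-D3(BJ)/def2-SVP in the gas phase. The separated species give a reaction energy of -50.4 kcal/mol between the separate, relaxed molecules of the two sides, in electronic energy at ωB97M-V/def2-TZVP//B3LYP-D3(BJ)/def2-SVP in the gas phase. The blind forecast of -44.0 kcal/mol for the reaction energy in electronic energy between the separate, relaxed molecules of the two sides at ωB97M-V/def2-TZVP//B3LYP-D3(BJ)/def2-SVP in the gas phase proved 6.4 kcal/mol too high.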